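Notes for later, starting from the drawings. One molecule is `c1ccc([N-:3][N+:4]#[CH:2])cc1`. A phenyl ring sits on N3, which carries the formal negative charge. N4 next to it carries the formal positive charge, and C2 at the other end has one hydrogen and is triple-bonded to N4. The other molecule is `C[C:5](CO)=[CH2:1]`. C1 is a bare methylene end, double-bonded to C5, and C5 carries a methyl group and a hydroxymethyl group. C1 has two hydrogens, C5 has none.

Each molecule offers two reacting ends: C2 and N3 on one, C1 and C5 on the other. That allows two pairings, and each gives a five-membered ring. One pairing, the substituted carbon at carbon path, is drawn as `c1ccc([N-:3][N+:4]#[CH:2])cc1.C[C:5](CO)=[CH2:1]>>C[C@@:5]1(CO)[CH:2]=[N:4][N:3](c2ccccc2)[CH2:1]1`. C2-C5 forms and N3-C1 forms, C5-C1 drops to a single bond, C2-N4 drops to a double bond, and the product is `C[C@@]1(CO)C=NN(c2ccccc2)C1`. The other pairing, the substituted carbon at nitrogen path, is drawn as `c1ccc([N-:3][N+:4]#[CH:2])cc1.C[C:5](CO)=[CH2:1]>>C[C@:5]1(CO)[N:3](c2ccccc2)[N:4]=[CH:2][CH2:1]1`. C2-C1 forms and N3-C5 forms, C1-C5 drops to a single bond, C2-N4 drops to a double bond, and the product is `C[C@@:5]1(CO)[CH2:1][CH:2]=[N:4][N:3]1c1ccccc1`. Here C5 is bonded directly to the nitrogen that bears the phenyl ring, and C1 is the ring methylene beside C2. In both products C5 keeps its methyl and hydroxymethyl groups, and C2 keeps its hydrogen.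

The forecaster reasoned that the alkene would act as the electron-rich partner. It reasoned that the filled orbital of the alkene would lean toward C1 and that the empty orbital of the other molecule would be concentrated on C2. That pairing should join C2 to C1 and leave N3 to bond to C5. The forecaster thought that the methyl and hydroxymethyl groups on C5 would cost less at the contact with N3 than at the contact with C2. The forecaster expected that the substituted carbon at nitrogen path would have the lower barrier. It judged that the gap would be moderate, since the two groups on C5 should take up only modest room.

Unless something else is named, barriers are counted from the separated molecules and given in electronic energy, in the gas phase, at ωB97M-V/def2-TZVP//B3LYP-D3(BJ)/def2-SVP. The blind forecast that the substituted carbon at nitrogen path would have the lower barrier holds: the barrier in electronic energy above the separated molecules at ωB97M-V/def2-TZVP//B3LYP-D3(BJ)/def2-SVP in the gas phase on the substituted carbon at nitrogen path, 2.7 kcal/mol, is lower than that on the substituted carbon at carbon path, 8.8 kcal/mol. As to the size of the gap, the blind forecast of 2.5 kcal/mol for the gap by which the substituted carbon at nitrogen path would lie below the other, both barriers taken in electronic energy above the separated molecules at ωB97M-V/def2-TZVP//B3LYP-D3(BJ)/def2-SVP in the gas phase, came out 3.6 kcal/mol too small.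

Now the saddle points themselves. Both have the same shape: the reacting atoms form a ring of five atoms. On each route one new bond goes to C5 and the other goes to C1, and these contacts are the ones to look at. A note for the bond orders: the bond orders are of Wiberg's kind, in the IAO basis, at B3LYP-D3(BJ)/def2-SVP.

Take the route that joins C5 to C2: the forming bonds stand at 2.29 Å for C2-C5 and 2.44 Å for N3-C1 at the transition state of the substituted carbon at carbon path. Alongside these contacts, the two forming bonds have made 23% of their change in bond order on average, and the saddle point has a synchronicity of 0.89 at the transition state of the substituted carbon at carbon path.

Now the route that joins C5 to N3: here the forming bonds stand at 2.25 Å for C2-C1 and 2.71 Å for N3-C5 at the transition state of the substituted carbon at nitrogen path. For this route the two forming bonds have made 20% of their change in bond order on average, and the saddle point has a synchronicity of 0.69 at the transition state of the substituted carbon at nitrogen path.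

Back to the energies, with the two saddle points side by side: the barrier in electronic energy above the separated molecules at ωB97M-V/def2-TZVP//B3LYP-D3(BJ)/def2-SVP in the gas phase of the substituted carbon at carbon path lies 6.1 kcal/mol above that of the substituted carbon at nitrogen path. With that gap in hand, the substituted carbon at nitrogen path is favoured over the substituted carbon at carbon path, of the paths computed.

What sets the two transition states apart? For the balance between the two forming bonds, the synchronicity at the transition state of the substituted carbon at nitrogen path, 0.69, is smaller than that at the transition state of the substituted carbon at carbon path, 0.89. And the overall progress of those bonds? The mean share of their change in bond order that the two forming bonds have made at the transition state of the substituted carbon at nitrogen path, 20%, and that at the transition state of the substituted carbon at carbon path, 23%, are about the same. As for the place on the reaction coordinate, the transition state is early in both paths.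

Turning to the two five-membered rings at the end of each route, the reaction energy in electronic energy between the separate, relaxed molecules of the two sides at ωB97M-V/def2-TZVP//B3LYP-D3(BJ)/def2-SVP in the gas phase on the substituted carbon at carbon path, -68.5 kcal/mol, is higher than that on the substituted carbon at nitrogen path, -70.7 kcal/mol.

The same two saddle points also carry a second pair of barriers: the barrier in electronic energy above the separated molecules at B3LYP-D3(BJ)/def2-SVP in the gas phase on the substituted carbon at carbon path, 5.4 kcal/mol, is higher than that on the substituted carbon at nitrogen path, -4.2 kcal/mol.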